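Drawn with its reacting atoms labelled, the step is `[H]/[N:8]=[CH:3]\[CH:7](C)[CH:2]=O>>C/[CH:7]=[CH:3]\[NH:8][CH:2]=O`. On the left, C7 bears a methyl group, a hydrogen and a formyl group, whose carbon is C2; the same C7 is bonded to C3. C3 carries a hydrogen and is joined by a double bond to N8, and N8 holds a single hydrogen. On the right, the formyl group has moved: C2 sits on N8, which keeps its hydrogen and is bonded to both C2 and C3. The methyl group stays on C7, and the oxygen stays on C2. Both drawn molecules are open chains.

Which bonds must change to get from one side to the other? N8-C2 forms and C2-C7 breaks. C3-C7 rises to a double bond, and N8-C3 drops to a single bond. At the transition state the reacting atoms N8, C3, C7 and C2 form a ring of four atoms.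

How should such a shift run? The forecaster pictured the nitrogen lone pair reaching toward the carbonyl carbon C2 and adding to it. The forecaster reasoned that this addition would push electron density onto the carbonyl oxygen. The electrons of C2-C7 should be released only afterwards into the forming double bond between C7 and C3. The forecaster concluded that N8-C2 would be the bond to change earlier, with C2-C7 lengthening and breaking only then. It reasoned that a single saddle would therefore hold two recognizable stages, new bond first and old bond second. The forecaster argued that the four-membered geometry would force both partial bonds to be developed at the saddle, and that the transition state would lie in the middle of the path. The forecaster assumed that the barrier would stem from the four-membered ring and, mistakenly, from partial loss of carbonyl and imine conjugation: in the reactant the saturated C7 separates the two groups, so they are not conjugated.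

Which atoms are worth watching along the path? C2 is the atom to watch, with its bond to N8 on one side and its bond to C7 on the other. For the numbers from here on, energies are given in electronic energy at B3LYP-D3(BJ)/def2-SVP in the gas phase, unless something else is named, and a barrier is counted from the minimum at the reactant end of the path. For the two bonds at C2, by bond order is meant the Wiberg bond order in the IAO basis. One stop on the path: 27% into the stretch of the path in which the bonds change, the electronic energy at B3LYP-D3(BJ)/def2-SVP in the gas phase stands at 44.5 kcal/mol above the minimum at the reactant end of the path; N8-C2 is 2.31 Å long (bond order 0.15), C2-C7 is 1.95 Å long (0.60).

Where on the path does its top come? The transition state lies at 47% of the stretch of the path in which the bonds change. As for its place, the blind forecast that the transition state would be central holds: judged by how far the bond changes have come, the transition state is central.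

How high is that top? The climb to the saddle comes out as a barrier of 56.7 kcal/mol in electronic energy above the minimum at the reactant end of the path at B3LYP-D3(BJ)/def2-SVP in the gas phase. Beside it stands a barrier of 59.3 kcal/mol in electronic energy above the minimum at the reactant end of the path at ωB97M-V/def2-TZVP//B3LYP-D3(BJ)/def2-SVP in the gas phase. The blind forecast of 37.0 kcal/mol for the barrier in electronic energy above the minimum at the reactant end of the path at B3LYP-D3(BJ)/def2-SVP in the gas phase was 19.7 kcal/mol too low.

Do the two bonds at C2 change together or one after the other? N8-C2 is half changed at 61% of the stretch of the path in which the bonds change, while C2-C7 is half changed at 34% of that stretch. Looking at the saddle itself, at the transition state, N8-C2 is less advanced than C2-C7. On the sequence of the two bonds, the blind forecast that N8-C2 would change before C2-C7 along the path does not hold: along the path N8-C2 lags behind C2-C7. The forecast that the path would run in two stages does not hold: along the path the bonds change in one stage.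

Where do N8, C2 and C7 stand at the far side of the stretch? 97% into the stretch of the path in which the bonds change, the electronic energy at B3LYP-D3(BJ)/def2-SVP in the gas phase stands at 11.9 kcal/mol above the minimum at the reactant end of the path; N8-C2 is 1.43 Å long (bond order 1.03), C2-C7 is 2.74 Å long (0.02). At 97% of that stretch the path is not yet at its end: the energy there lies 31.2 kcal/mol above the minimum at the product end of the path. The step has a reaction energy of -19.3 kcal/mol in electronic energy between the minima at the two ends of the path at B3LYP-D3(BJ)/def2-SVP in the gas phase.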